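`C=CC/[N+:1]([O-:3])=[CH:5]/c1ccccc1.[CH:7]#[CH:6]`

Five atoms make up the ring in which the bonds change at the saddle point: N1, O3, C6, C7 and C5, taken from the reaction `C=CC/[N+:1]([O-:3])=[CH:5]/c1ccccc1.[CH:7]#[CH:6]>>C=CC[N:1]1[O:3][CH:6]=[CH:7][C@@H:5]1c1ccccc1`. As drawn, from left to right, this step is a 1,3-dipolar cycloaddition of a nitrone to an alkyne. What has to be known before anything is said of energy? Which bonds are involved, to begin with, and the drawing answers that. Two bonds form, C5-C7 and O3-C6. O3 carries the negative formal charge on the left and N1 the positive one; C5 bears the phenyl group and N1 the allyl group. C5-N1 is drawn double in the nitrone and drops to a single bond. C7-C6 is drawn triple on the left and double in the product, inside a new ring that holds N1, O3, C6, C7 and C5.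

On what structures does any number rest? The saddle point and the minima on both sides were optimised at B3LYP-D3(BJ)/def2-SVP in gas phase, and every other level here is a single point on those structures. Three questions stand open. How high is the saddle point above the separated molecules? How much energy lies between the two sides? And what does each answer come to at another level, with the structures held as they are?

What follows is electronic energy at B3LYP-D3(BJ)/def2-SVP in the gas phase, with each barrier counted from the separated molecules, wherever nothing else is named. For the height, the calculation arrives at an 11.6 kcal/mol barrier above the separated molecules, in electronic energy at B3LYP-D3(BJ)/def2-SVP in the gas phase. Between the two sides lies a reaction energy of -44.9 kcal/mol between the separate, relaxed molecules of the two sides, in electronic energy at B3LYP-D3(BJ)/def2-SVP in the gas phase.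

Is that barrier tied to the basis set? Two levels keep the same functional and change the basis set. Take them one after the other. Next in line stands a 10.3 kcal/mol barrier above the separated molecules, in electronic energy at B3LYP-D3(BJ)/6-31G(d)//B3LYP-D3(BJ)/def2-SVP in the gas phase. The same single points return a reaction energy of -47.5 kcal/mol between the separate, relaxed molecules of the two sides, in electronic energy at B3LYP-D3(BJ)/6-31G(d)//B3LYP-D3(BJ)/def2-SVP in the gas phase. In electronic energy in the gas phase, the change from B3LYP-D3(BJ)/def2-SVP to B3LYP-D3(BJ)/6-31G(d)//B3LYP-D3(BJ)/def2-SVP lowers the barrier, counted from the separated molecules, by 1.3 kcal/mol.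

And the second basis set? Here the saddle point comes out with a 15.8 kcal/mol barrier above the separated molecules, in electronic energy at B3LYP-D3(BJ)/def2-TZVP//B3LYP-D3(BJ)/def2-SVP in the gas phase. For the two sides there is a reaction energy of -38.5 kcal/mol between the separate, relaxed molecules of the two sides, in electronic energy at B3LYP-D3(BJ)/def2-TZVP//B3LYP-D3(BJ)/def2-SVP in the gas phase. In electronic energy in the gas phase, the change from B3LYP-D3(BJ)/def2-SVP to B3LYP-D3(BJ)/def2-TZVP//B3LYP-D3(BJ)/def2-SVP raises the barrier, counted from the separated molecules, by 4.2 kcal/mol.

One question remains: what of a level with another functional and another basis set as well? It yields a 15.5 kcal/mol barrier above the separated molecules, in electronic energy at M06-2X/6-311+G(d,p)//B3LYP-D3(BJ)/def2-SVP in the gas phase. Across the step it assigns a reaction energy of -45.6 kcal/mol between the separate, relaxed molecules of the two sides, in electronic energy at M06-2X/6-311+G(d,p)//B3LYP-D3(BJ)/def2-SVP in the gas phase. In electronic energy in the gas phase, the change from B3LYP-D3(BJ)/def2-SVP to M06-2X/6-311+G(d,p)//B3LYP-D3(BJ)/def2-SVP raises the barrier, counted from the separated molecules, by 3.9 kcal/mol.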